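What is the barrier of the step `Br[c:6]1o[cH:3][cH:5][cH:8]1.FC(F)C[CH:4]=[O:7]>>FC(F)C[C@H:4]1[C@@H:3]2O[C@@:6](Br)([CH:8]=[CH:5]2)[O:7]1`, and what does it become in each kind of energy?

Bromine sits on C6, next to the ring oxygen of the furan, and C3 on the other side of that oxygen carries hydrogen. C4 is the aldehyde carbon, double-bonded to O7 and bearing the difluoroethyl chain. As drawn, from left to right, this step is a hetero-Diels-Alder reaction of a diene with a heterodienophile. C3-C4 and C6-O7 form, C4-O7 drops to a single bond, C3-C5 and C8-C6 drop to single bonds, and C5-C8 rises to a double bond. The transition state is endo, and its reacting atoms form a ring of six atoms.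

From the structures, the forecaster reasoned that the furan would have to give up the stabilisation of its ring. It reasoned that the carbonyl group would be a reluctant partner and that the fluorinated chain would polarise it little. The forecaster thought the bromine on C6 would mildly deactivate the ring. It concluded that the uncatalysed step would be demanding in the gas phase. The forecaster expected the new single bonds and the compact bicyclic frame to outweigh the lost ring stabilisation and the lost carbonyl pi bond, mistakenly counting that frame as a gain when it is in fact strained.

As the convention for what follows, unless something else is named, barriers are counted from the separated molecules and given in electronic energy, in the gas phase, at ωB97M-V/def2-TZVP//B3LYP-D3(BJ)/def2-SVP. The calculation gives a barrier of 24.0 kcal/mol at ωB97M-V/def2-TZVP//B3LYP-D3(BJ)/def2-SVP in the gas phase, in electronic energy, above the separated molecules. The blind forecast of 31.0 kcal/mol for the barrier in electronic energy above the separated molecules at ωB97M-V/def2-TZVP//B3LYP-D3(BJ)/def2-SVP in the gas phase turned out 7.0 kcal/mol too high.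

The next kind of energy brings a barrier of 25.8 kcal/mol at ωB97M-V/def2-TZVP//B3LYP-D3(BJ)/def2-SVP in the gas phase, in electronic energy with zero-point energy, above the separated molecules. Then comes a barrier of 24.9 kcal/mol at ωB97M-V/def2-TZVP//B3LYP-D3(BJ)/def2-SVP in the gas phase, in enthalpy, above the separated molecules. Going from electronic energy to enthalpy at B3LYP-D3(BJ)/def2-SVP in the gas phase moves the barrier, counted from the separated molecules, by 0.9 kcal/mol: the two values count as about the same. The move to free energy brings a barrier of 39.3 kcal/mol at ωB97M-V/def2-TZVP//B3LYP-D3(BJ)/def2-SVP in the gas phase, in free energy (harmonic, 1 atm), above the separated molecules. Going from electronic energy to free energy (harmonic, 1 atm) at B3LYP-D3(BJ)/def2-SVP in the gas phase raises the barrier, counted from the separated molecules, by 15.3 kcal/mol. A different treatment of the vibrations gives a barrier of 40.0 kcal/mol at ωB97M-V/def2-TZVP//B3LYP-D3(BJ)/def2-SVP in the gas phase, in free energy (low modes after Grimme, 1 atm), above the separated molecules.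

The standard state of a dissolved species fixes the concentration at which its free energy is counted, whereas the gas convention fixes a pressure. That change of reference gives a barrier of 37.4 kcal/mol at ωB97M-V/def2-TZVP//B3LYP-D3(BJ)/def2-SVP in the gas phase, in free energy (harmonic, 1 M), above the separated molecules. The same change on the other treatment gives a barrier of 38.1 kcal/mol at ωB97M-V/def2-TZVP//B3LYP-D3(BJ)/def2-SVP in the gas phase, in free energy (low modes after Grimme, 1 M), above the separated molecules.

The step ends at the product. The path has a 10.6 kcal/mol reaction energy at B3LYP-D3(BJ)/def2-SVP in the gas phase, in electronic energy, between the minima at the two ends of the path. It also has a 4.5 kcal/mol reaction energy at ωB97M-V/def2-TZVP//B3LYP-D3(BJ)/def2-SVP in the gas phase, in electronic energy, between the minima at the two ends of the path. The step has a -2.1 kcal/mol reaction energy at ωB97M-V/def2-TZVP//B3LYP-D3(BJ)/def2-SVP in the gas phase, in electronic energy, between the separate, relaxed molecules of the two sides. The blind forecast of -4.0 kcal/mol for the reaction energy in electronic energy between the separate, relaxed molecules of the two sides at ωB97M-V/def2-TZVP//B3LYP-D3(BJ)/def2-SVP in the gas phase turned out 1.9 kcal/mol too low, which counts as a hit.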